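Student: What happens to the bonds in `C[C:5]1=[C:2](c2cccc(C#N)c2)[O:10][C:7](=[O:6])[C:1]1=[O:8]>>C[C:5]([C:2](c1cccc(C#N)c1)=[O:10])=[C:1]=[O:8].[C-:7]#[O+:6]`, and how high is the barrier?

Tutor: Start with what sits on the ring, atom by atom. C5 carries a methyl group and is joined by a double bond to C2. C2 carries a phenyl ring with a cyano group meta to the point of attachment, and its other ring neighbour is O10. O10 is the ring oxygen of an ester group: it is bonded to C7, and C7 bears the carbonyl oxygen O6. C7 is also bonded to C1, which bears another carbonyl oxygen, O8, and closes the ring back to C5. So the ring holds five atoms, and two carbonyl carbons stand next to each other in it.

Now read the right-hand side of the reaction. The carbon monoxide is C7 and O6, so C7 has to part from both of its ring neighbours. O10-C7 and C7-C1 break, and with them the ring is gone. C7 starts with three neighbours and ends with one. C7-O6, a double bond on the left, becomes the triple bond of carbon monoxide.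

Then count what remains, a chain running O10, C2, C5, C1, O8. O10 has lost one of its two bonds, and O10-C2 rises to a double bond. C2 is now a ketone carbon that still bears the phenyl ring. C1 starts with three neighbours and ends with two, and C1-C5 rises to a double bond. That gives the ketene unit at C5, C1 and O8. C5-C2 drops to a single bond, and C5 keeps its methyl group. No pair of atoms that was apart becomes bonded in this step: one ring opens into a chain and releases one small molecule.

Now to the height of the barrier for all of this.

No structure was relaxed in a solvent: each number there rests on single points at the gas-phase geometries and is set against the gas phase; energies are electronic, at B3LYP-D3(BJ)/def2-SVP, the barrier counted from the minimum at the reactant end of the path; 0.5 kcal/mol or less counts as about the same. The calculation finds a barrier of 34.6 kcal/mol in the gas phase. For acetonitrile, the conductor-like model raises the barrier by 3.1 kcal/mol; SMD raises it by 4.5 kcal/mol. For toluene, the conductor-like model raises the barrier by 1.7 kcal/mol; SMD raises it by 2.9 kcal/mol. Of the two solvents in the conductor-like model, acetonitrile gives the higher barrier, by 1.4 kcal/mol. Charges are IAO charges. The labelled atoms are the ring atoms C1, C2, C5, C7 and O10 and the carbonyl oxygens O6 and O8, and at them O10-C7 and C7-C1 break, O10-C2 and C1-C5 rise to double bonds, C5-C2 drops to a single bond, and C7-O6 becomes a triple bond. The labelled atoms bear about as much charge, whatever its sign, at the transition state as at the reactant end of the path. Of every 100 steps computed alike whose labelled atoms bear about as much charge, signs aside, at the transition state, acetonitrile in the conductor-like model lowers the barrier in 51, leaves it about the same in 33 and raises it in 16: this step is one of the 16 with the higher barrier; in SMD acetonitrile raises this step's barrier.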